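Which bonds have to be made and broken in `CC(C)(C)Oc1cc[c:7]([N:5]=[N+:3]=[N-:1])[n:4]c1>>CC(C)(C)Oc1cc[c:7]2[n:5][n:3][n:1][n:4]2c1`? One has to be made: N4-N1, between the ring nitrogen N4 and the end nitrogen N1 of the azide chain. None has to be broken outright. C7-N5, N5-N3 and N3-N1 stay in place, each with a changed bond order. Look at the right-hand side and count the atoms of the new ring: N4, C7, N5, N3 and N1. You now have a five-membered ring fused to the six-membered ring that was there from the start. The step drawn here, read from left to right, is an azide-tetrazole ring closure.

Where does the geometry come from? The saddle point and the minima on both sides were optimised at B3LYP-D3(BJ)/def2-SVP, and every other level in this case is a single point on those same geometries. So two questions are open. How far does the barrier shift when you change the level and keep the geometries? And what is its height at each level? Before any energy, the convention: barriers are counted from the reactant at its lowest located minimum; unless something else is named they are given in electronic energy, in the gas phase, at B3LYP-D3(BJ)/def2-SVP.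

Take the shifts, and begin with a change of basis set alone: in electronic energy in the gas phase, the change from B3LYP-D3(BJ)/def2-SVP to B3LYP-D3(BJ)/def2-TZVP//B3LYP-D3(BJ)/def2-SVP moves the barrier, counted from the reactant at its lowest located minimum, by 0.0 kcal/mol, which counts as about the same. Now change the functional and the basis set at once: in electronic energy in the gas phase, the change from B3LYP-D3(BJ)/def2-SVP to M06-2X/6-311+G(d,p)//B3LYP-D3(BJ)/def2-SVP raises the barrier, counted from the reactant at its lowest located minimum, by 2.9 kcal/mol. Keep that second functional and swap its basis set: in electronic energy in the gas phase, the change from B3LYP-D3(BJ)/def2-SVP to M06-2X/def2-TZVP//B3LYP-D3(BJ)/def2-SVP raises the barrier, counted from the reactant at its lowest located minimum, by 3.9 kcal/mol. Finally, go to a third functional on the original basis set: in electronic energy in the gas phase, the change from B3LYP-D3(BJ)/def2-SVP to ωB97X-D/def2-SVP//B3LYP-D3(BJ)/def2-SVP raises the barrier, counted from the reactant at its lowest located minimum, by 1.7 kcal/mol.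

And the heights themselves? Taking the levels in the same order, the barrier in electronic energy above the reactant at its lowest located minimum in the gas phase, always with the saddle point and the minima on both sides as optimised at B3LYP-D3(BJ)/def2-SVP, comes to 21.8 kcal/mol at B3LYP-D3(BJ)/def2-SVP, 21.8 kcal/mol at B3LYP-D3(BJ)/def2-TZVP, 24.7 kcal/mol at M06-2X/6-311+G(d,p), 25.7 kcal/mol at M06-2X/def2-TZVP and 23.5 kcal/mol at ωB97X-D/def2-SVP.

Now the two ends of the step. Which side lies lower at each level? Start from the level of the geometry, where you have a 1.5 kcal/mol reaction energy in electronic energy between the separate, relaxed molecules of the two sides at B3LYP-D3(BJ)/def2-SVP in the gas phase. With the change of basis set you read a 1.5 kcal/mol reaction energy in electronic energy between the separate, relaxed molecules of the two sides at B3LYP-D3(BJ)/def2-TZVP//B3LYP-D3(BJ)/def2-SVP in the gas phase. Next comes a -2.3 kcal/mol reaction energy in electronic energy between the separate, relaxed molecules of the two sides at M06-2X/6-311+G(d,p)//B3LYP-D3(BJ)/def2-SVP in the gas phase. Beside it stands a -1.9 kcal/mol reaction energy in electronic energy between the separate, relaxed molecules of the two sides at M06-2X/def2-TZVP//B3LYP-D3(BJ)/def2-SVP in the gas phase. The third functional gives you a -2.6 kcal/mol reaction energy in electronic energy between the separate, relaxed molecules of the two sides at ωB97X-D/def2-SVP//B3LYP-D3(BJ)/def2-SVP in the gas phase.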